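The ring in which the bonds change at the saddle point of `Fc1cccc([N:1]=[N+:2]=[N-:6])c1.CC(=O)[C:9](C)=[CH2:8]>>CC(=O)[C@@:9]1(C)[N:6]=[N:2][N:1](c2cccc(F)c2)[CH2:8]1` has five reacting atoms: N1, N2, N6, C9 and C8. As drawn, from left to right, this step is a 1,3-dipolar cycloaddition of an azide to an alkene.

On the left of the arrow, N1 carries the fluorophenyl ring, N2 bears a formal positive charge and N6, the end of the nitrogen chain, a formal negative charge. In the second molecule, C8 is a methylene end, double-bonded to C9, and C9 bears a methyl group and an acetyl group. Reading across to the right-hand side, two bonds form: N1-C8 and N6-C9. C8-C9 drops to a single bond, and N1-N2 drops to a single bond as well. The transition state is s-cis: the non-reacting carbonyl group on C9 has its oxygen on the same side of its bond to C9 as the double bond C8-C9.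

The saddle point and the minima on both sides were optimised at B3LYP-D3(BJ)/def2-SVP, the geometry's own level. B3LYP-D3(BJ)/def2-TZVP and M06-2X/def2-TZVP enter as single points on those structures. What does going to each of these two levels do to the barrier of this one step? And how high is the barrier itself at each level?

What follows is electronic energy at B3LYP-D3(BJ)/def2-SVP in the gas phase, with each barrier counted from the separated molecules, wherever nothing else is named. The change from one basis set to another comes first: from B3LYP-D3(BJ)/def2-SVP to B3LYP-D3(BJ)/def2-TZVP//B3LYP-D3(BJ)/def2-SVP the barrier, counted from the separated molecules, rises by 4.2 kcal/mol; both barriers are in electronic energy in the gas phase. The second single-point level differs from the geometry's own in both functional and basis set: from B3LYP-D3(BJ)/def2-SVP to M06-2X/def2-TZVP//B3LYP-D3(BJ)/def2-SVP the barrier, counted from the separated molecules, rises by 9.1 kcal/mol; both barriers are in electronic energy in the gas phase.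

The barriers themselves come next, in the same order of levels, opening with the geometry's own: keeping the structures of the saddle point and of the minima on both sides as B3LYP-D3(BJ)/def2-SVP gave them, the barrier in electronic energy above the separated molecules in the gas phase is 11.8 kcal/mol at B3LYP-D3(BJ)/def2-SVP, 16.0 kcal/mol at B3LYP-D3(BJ)/def2-TZVP and 20.9 kcal/mol at M06-2X/def2-TZVP.

Now the reaction energy of the whole step. For the geometry's own level, the calculation finds a -27.9 kcal/mol reaction energy at B3LYP-D3(BJ)/def2-SVP in the gas phase, in electronic energy, between the separate, relaxed molecules of the two sides. The first single point gives a -20.9 kcal/mol reaction energy at B3LYP-D3(BJ)/def2-TZVP//B3LYP-D3(BJ)/def2-SVP in the gas phase, in electronic energy, between the separate, relaxed molecules of the two sides. The second single point gives a -26.8 kcal/mol reaction energy at M06-2X/def2-TZVP//B3LYP-D3(BJ)/def2-SVP in the gas phase, in electronic energy, between the separate, relaxed molecules of the two sides.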